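The azide `Clc1ccccc1[N:9]=[N+:7]=[N-:1]` bears an ortho-chlorophenyl ring on N9, and N1 is its terminal nitrogen. The alkene `N#CC[CH:2]=[CH2:4]` carries a cyanomethyl group on C2, while C4 is a bare methylene end. Drawn in full, the step is `Clc1ccccc1[N:9]=[N+:7]=[N-:1].N#CC[CH:2]=[CH2:4]>>N#CC[C@@H:2]1[N:1]=[N:7][N:9](c2ccccc2Cl)[CH2:4]1`. As drawn, from left to right, this step is a 1,3-dipolar cycloaddition of an azide to an alkene. N9-C4 and N1-C2 are the new bonds, and the ring closes with five atoms: N1, N7, N9, C4 and C2.

The cyano group should pull only mildly through the sigma framework, since it stands one carbon from the double bond and would not be conjugated with it. The forecaster reasoned that the chlorine next to N9 would withdraw a bit from the azide. The forecaster concluded that neither substituent would activate the alkene the way a conjugated carbonyl would, so the barrier should be that of a fairly plain case. The forecaster reasoned that two new sigma bonds would replace one carbon-carbon pi bond and one azide pi bond. The step should be clearly exothermic and less so than carbonyl-activated cases would be.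

What follows is electronic energy at ωB97M-V/def2-TZVP on geometries from B3LYP-D3(BJ)/def2-SVP in the gas phase, with each barrier counted from the separated molecules, wherever nothing else is named. The calculation gives a 16.9 kcal/mol barrier at ωB97M-V/def2-TZVP//B3LYP-D3(BJ)/def2-SVP in the gas phase, in electronic energy, above the separated molecules. As for the climb, the blind forecast of 19.0 kcal/mol for the barrier in electronic energy above the separated molecules at ωB97M-V/def2-TZVP//B3LYP-D3(BJ)/def2-SVP in the gas phase proved 2.1 kcal/mol too high.

Zero-point energy is the vibrational energy that a molecule keeps even in its lowest state. With this term included, the climb comes out as an 18.2 kcal/mol barrier at ωB97M-V/def2-TZVP//B3LYP-D3(BJ)/def2-SVP in the gas phase, in electronic energy with zero-point energy, above the separated molecules. Next in the sequence stands a 17.5 kcal/mol barrier at ωB97M-V/def2-TZVP//B3LYP-D3(BJ)/def2-SVP in the gas phase, in enthalpy, above the separated molecules. The free energy then brings a 31.4 kcal/mol barrier at ωB97M-V/def2-TZVP//B3LYP-D3(BJ)/def2-SVP in the gas phase, in free energy (harmonic, 1 atm), above the separated molecules. Treating the low modes separately turns this into a 32.2 kcal/mol barrier at ωB97M-V/def2-TZVP//B3LYP-D3(BJ)/def2-SVP in the gas phase, in free energy (low modes after Grimme, 1 atm), above the separated molecules. The standard state enters next, with a 29.5 kcal/mol barrier at ωB97M-V/def2-TZVP//B3LYP-D3(BJ)/def2-SVP in the gas phase, in free energy (harmonic, 1 M), above the separated molecules. Its counterpart for the low modes is a 30.3 kcal/mol barrier at ωB97M-V/def2-TZVP//B3LYP-D3(BJ)/def2-SVP in the gas phase, in free energy (low modes after Grimme, 1 M), above the separated molecules.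

The geometries now stay fixed while the method changes. On the geometries optimised at B3LYP-D3(BJ)/def2-SVP, the saddle point's and those of the minima on both sides, the barrier in electronic energy above the separated molecules in the gas phase comes to 11.2 kcal/mol at B3LYP-D3(BJ)/def2-SVP, 9.5 kcal/mol at B3LYP-D3(BJ)/6-31G(d), 14.9 kcal/mol at B3LYP-D3(BJ)/def2-TZVP, 19.7 kcal/mol at M06-2X/def2-TZVP and 16.9 kcal/mol at ωB97M-V/def2-TZVP. Starting with the smallest basis, going from B3LYP-D3(BJ)/def2-SVP to B3LYP-D3(BJ)/6-31G(d)//B3LYP-D3(BJ)/def2-SVP, in electronic energy in the gas phase, lowers the barrier, counted from the separated molecules, by 1.7 kcal/mol. Within the same functional, going from B3LYP-D3(BJ)/def2-SVP to B3LYP-D3(BJ)/def2-TZVP//B3LYP-D3(BJ)/def2-SVP, in electronic energy in the gas phase, raises the barrier, counted from the separated molecules, by 3.7 kcal/mol. For the remaining comparison, going from B3LYP-D3(BJ)/def2-SVP to M06-2X/def2-TZVP//B3LYP-D3(BJ)/def2-SVP, in electronic energy in the gas phase, raises the barrier, counted from the separated molecules, by 8.5 kcal/mol.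

The step ends in the five-membered ring `N#CC[C@H]1CN(c2ccccc2Cl)N=N1`. The calculation finds a reaction energy of -21.8 kcal/mol at ωB97M-V/def2-TZVP//B3LYP-D3(BJ)/def2-SVP in the gas phase, in electronic energy, between the minima at the two ends of the path. The step shows a reaction energy of -16.5 kcal/mol at B3LYP-D3(BJ)/def2-SVP in the gas phase, in electronic energy, between the minima at the two ends of the path. The path delivers a reaction energy of -32.8 kcal/mol at ωB97M-V/def2-TZVP//B3LYP-D3(BJ)/def2-SVP in the gas phase, in electronic energy, between the separate, relaxed molecules of the two sides. The blind forecast of -28.0 kcal/mol for the reaction energy in electronic energy between the separate, relaxed molecules of the two sides at ωB97M-V/def2-TZVP//B3LYP-D3(BJ)/def2-SVP in the gas phase proved 4.8 kcal/mol too high.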